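`C[C:3]1(C)[N:2]=[N:5][C:1](CC(F)F)(CC(F)F)[S:7]1`

Two bonds have to be broken, C3-N2 and N5-C1, and none has to be made between atoms that start unbonded: `C[C:3]1(C)[N:2]=[N:5][C:1](CC(F)F)(CC(F)F)[S:7]1>>C[C:3](C)=[S+:7][C-:1](CC(F)F)CC(F)F.[N:2]#[N:5]`. The step drawn here, read from left to right, is a loss of dinitrogen from a 2,5-dihydro-1,3,4-thiadiazole to a reactive thiocarbonyl ylide, which goes on to a thiirane in the Barton-Kellogg olefination. The reactant `C[C:3]1(C)[N:2]=[N:5][C:1](CC(F)F)(CC(F)F)[S:7]1` is a five-membered ring of C3, N2, N5, C1 and S7, in which S7 is bound to both carbons and a double bond joins N2 to N5. C3 carries two methyl groups. C1 carries two difluoroethyl groups, each attached through its methylene carbon, and the next carbon along each chain bears two fluorines and one hydrogen. Neither C1 nor C3 bears a hydrogen of its own, and each has four neighbours in the reactant. The two nitrogens depart as `[N:2]#[N:5]`, in which N2-N5 rises to a triple bond. The other product, `C[C:3](C)=[S+:7][C-:1](CC(F)F)CC(F)F`, is an open chain in which S7 is bound to C3 and to C1. C3-S7 rises to a double bond, and S7 carries a formal positive charge. C3 has three neighbours in this product, S7 and the two methyl carbons. C1 also has three neighbours, S7 and the two methylene carbons, and it carries a formal negative charge. The two formal charges stand on adjacent atoms, and the species as a whole is neutral. A solvent model enters by single points alone, on the geometries optimised in the gas phase; the barriers told here are electronic energies, all at B3LYP-D3(BJ)/def2-SVP; the zero of every barrier is the reactant at its lowest located minimum. The barrier of this step is 31.7 kcal/mol in a conductor-like polarizable continuum model of acetonitrile, 32.1 kcal/mol in the SMD (solvation model based on density) continuum model of acetonitrile: the change of model shifts the barrier by +0.4 kcal/mol. Among the steps counted for the class, 33 in all, the median of the shifts is +0.9 kcal/mol, and +0.4 kcal/mol to +1.2 kcal/mol is the span of eight in ten; this step belongs to those counted and lies at the lower edge of that span. Should a further step of the class come up, the barrier in the conductor-like model of acetonitrile plus 0.9 kcal/mol serves as the estimate of the one in the SMD model of acetonitrile, in most cases within 0.5 kcal/mol, the farthest that the span runs from its median; the margin takes up the spread of the shift: how near a continuum model comes to a real solvent is another matter; with 0.5 kcal/mol of margin on 0.9 kcal/mol, eight cases of ten share the sign of the shift, while its size runs from +0.4 kcal/mol to +1.2 kcal/mol. Taking this step as the case, 31.7 kcal/mol plus 0.9 kcal/mol is 32.6 kcal/mol; computed in the SMD model of acetonitrile, the barrier is 32.1 kcal/mol, and that leaves 0.5 kcal/mol, inside the margin; without the 0.9 kcal/mol of the rule the gap is 0.4 kcal/mol, the smaller of the two: here the 0.9 kcal/mol takes the estimate further off.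

How often such an estimate holds was counted on some computed cases of the class; for further cases it may hold less often.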